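Note to self on this one. What the forecaster could see: the two structures, the bonds that change, the level and the medium. What it could not see: any number from the calculation. Start where it started, with the reaction as drawn: `CC(=O)OC[C:6](=[C:2]=[O:8])[C:10](C)=[O:4].[CH2:9]=[O:1]>>CC(=O)OC[C:6]1=[C:10](C)[O:4][CH2:9][O:1][C:2]1=[O:8]`. As drawn, from left to right, this step is a [4+2] cycloaddition of an alpha-oxoketene with a carbonyl compound to a 1,3-dioxin-4-one. Partner A is `CC(=O)OC[C:6](=[C:2]=[O:8])[C:10](C)=[O:4]`, which bears C2, O4, C6, O8 and C10, and partner B is `[CH2:9]=[O:1]`, which bears O1 and C9.

Read partner A along its chain. C2 is the central carbon of the ketene unit, double-bonded to both O8 and C6. C6 also carries the acetoxymethyl side chain and is joined to C10, the carbon of the acetyl group, which bears O4 and a methyl group. Partner B is a single carbon, C9, double-bonded to O1. The product is drawn with a six-membered ring. Two bonds form, O4-C9 and C2-O1. In the drawing, C10-C6 rises to a double bond. O4-C10 drops to a single bond, C6-C2 drops to a single bond and C9-O1 drops to a single bond.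

The forecaster reasoned that C2 was doubly activated by the ketene unit and the conjugated acetyl group. It expected O1 to attack C2 and O4 to close onto C9. The forecaster assumed that the step needed no orbital reorganisation around a cyclic array, and it expected a low barrier for that reason. The forecaster judged the oxygen of partner B only moderately nucleophilic, so the barrier should stay clear of negligible. The forecaster guessed a length for each of the two new bonds at the transition state. The forecaster concluded that a low barrier and a largely unformed ring should place the transition state early.

Now the calculation. Energies are given in electronic energy at ωB97M-V/def2-TZVP//B3LYP-D3(BJ)/def2-SVP in the gas phase, unless something else is named, and a barrier is counted from the complex of the two partners. How high is the climb? On the geometries optimised at B3LYP-D3(BJ)/def2-SVP, the saddle point's and those of the minima on both sides, the barrier in electronic energy above the complex of the two partners in the gas phase comes to 6.4 kcal/mol at B3LYP-D3(BJ)/def2-SVP, 8.1 kcal/mol at B3LYP-D3(BJ)/def2-TZVP, 9.5 kcal/mol at M06-2X/6-31G(d), 10.5 kcal/mol at ωB97X-D/6-311+G(d,p) and 9.7 kcal/mol at ωB97M-V/def2-TZVP. The blind forecast of 14.0 kcal/mol for the barrier in electronic energy above the complex of the two partners at ωB97M-V/def2-TZVP//B3LYP-D3(BJ)/def2-SVP in the gas phase was 4.3 kcal/mol too high.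

Past the saddle point the path ends in the product, with a -32.5 kcal/mol reaction energy in electronic energy between the minima at the two ends of the path at ωB97M-V/def2-TZVP//B3LYP-D3(BJ)/def2-SVP in the gas phase.

What does reaching the saddle point ask of each partner? The electronic distortion energy of partner B at B3LYP-D3(BJ)/def2-SVP in the gas phase, 1.3 kcal/mol, is smaller than that of partner A, 13.9 kcal/mol. Next comes an electronic interaction energy of -12.4 kcal/mol between the two distorted partners at the transition state at B3LYP-D3(BJ)/def2-SVP in the gas phase.

Now the geometry of the saddle point, one new bond at a time. The optimised structure has an O4-C9 distance of 2.16 Å at the transition state, against an O4-C9 distance of 1.41 Å at the product end of the path. The blind forecast of 2.40 Å for O4-C9 at the transition state was 0.24 Å too long.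

The other new bond comes next. Here the saddle point has a C2-O1 distance of 2.17 Å, against a C2-O1 distance of 1.38 Å at the product end of the path. The blind forecast of 1.85 Å for C2-O1 at the transition state was 0.32 Å too short. Side by side, O4-C9 at the transition state, 2.16 Å, and C2-O1, 2.17 Å, are about the same.

Lengths alone leave the electrons out, so on to those. The charges are IAO charges and the bond orders are of Wiberg's kind, in the IAO basis, at B3LYP-D3(BJ)/def2-SVP. For the new bonds, the bond order of O4-C9 at the transition state, 0.18, and that of C2-O1, 0.17, are about the same. O4-C9 and C2-O1 are about equally far along at the transition state. On the chain of partner A the saddle point has an O4-C10 bond order of 1.67 at the transition state, a C10-C6 bond order of 1.14 and a C6-C2 bond order of 1.45. The carbon-oxygen bonds of partner B and of the ketene unit stand at a C9-O1 bond order of 1.76 and a C2-O8 bond order of 2.09.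

Charges, for the record: the saddle point carries a net charge of 0.00 e on partner A at the transition state and a net charge of 0.00 e on partner B at the transition state. At the ketene carbon the calculation sets C2 with a charge of 0.52 e at the reactant end of the path beside C2 with a charge of 0.50 e at the transition state. At the oxygen of partner B the pair is O1 with a charge of -0.38 e at the reactant end of the path and O1 with a charge of -0.40 e at the transition state.

Last question: where on the path does all this stand? The path has a single stage. The two forming bonds have made 17% of their change in bond order on average at the transition state. The blind forecast that the transition state would be early holds: the saddle point is early.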